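`COc1ccc([CH:2]=[N+:3]=[N-:1])cc1.Cl[C:8]#[CH:7]`

Student: When someone quotes the barrier of this cycloaddition, which number do they mean?

Tutor: Let us begin with the bonds. C2-C7 forms and N1-C8 forms; nothing is drawn as breaking. The partners are `COc1ccc([CH:2]=[N+:3]=[N-:1])cc1`, whose chain runs from the carbon C2 through N3 to the terminal N1, and the chloroalkyne `[CH:7]#[C:8]Cl`, where C8 bears the chlorine and C7 the hydrogen. C2 and N1 are the two ends of the three-atom chain, and C7 and C8 are bonded to each other, so a ring closes. In the labelled form the step is `COc1ccc([CH:2]=[N+:3]=[N-:1])cc1.Cl[C:8]#[CH:7]>>COc1ccc([C@@H:2]2[N:3]=[N:1][C:8](Cl)=[CH:7]2)cc1`. At the transition state the reacting atoms form a ring of five atoms. The triple bond C7-C8 drops to a double bond, and C2-N3 drops to a single bond.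

There is one saddle point, then. How high does it lie, and above what? A convention has to be fixed before any energy is named: what follows is electronic energy at ωB97M-V/def2-TZVP on geometries from B3LYP-D3(BJ)/def2-SVP in the gas phase wherever nothing else is named, with each barrier counted from the separated molecules. On that footing the calculation gives a 15.2 kcal/mol barrier in electronic energy above the separated molecules at ωB97M-V/def2-TZVP//B3LYP-D3(BJ)/def2-SVP in the gas phase.

Now the starting point of the count. Two molecules that approach each other can settle into a complex ahead of the saddle point, and this complex is a zero of its own. From there the same saddle point stands as an 18.5 kcal/mol barrier in electronic energy above the complex of the two partners at ωB97M-V/def2-TZVP//B3LYP-D3(BJ)/def2-SVP in the gas phase. How far apart are the two zeros at the level of the geometry itself? There, counted from the complex of the two partners the barrier in electronic energy at B3LYP-D3(BJ)/def2-SVP in the gas phase is 4.3 kcal/mol higher than counted from the separated molecules. The depth of the complex is no sharp number here: in a double-zeta basis close partners borrow each other's basis functions, and that lowers both the complex and the transition state by a few kcal/mol against the separated molecules.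

Next, the level of theory. What do other levels make of the same structures? Set side by side, on the geometries optimised at B3LYP-D3(BJ)/def2-SVP, the saddle point's and those of the minima on both sides, the barrier in electronic energy above the separated molecules in the gas phase comes to 12.3 kcal/mol at B3LYP-D3(BJ)/def2-SVP, 10.0 kcal/mol at B3LYP-D3(BJ)/6-31G(d), 14.6 kcal/mol at M06-2X/6-311+G(d,p), 13.8 kcal/mol at M06-2X/6-31G(d) and 15.2 kcal/mol at ωB97M-V/def2-TZVP. Each can be read against the geometry's own level. For one of them, set against B3LYP-D3(BJ)/def2-SVP, B3LYP-D3(BJ)/6-31G(d)//B3LYP-D3(BJ)/def2-SVP lowers the barrier, counted from the separated molecules, by 2.3 kcal/mol, both in electronic energy in the gas phase. For another, set against B3LYP-D3(BJ)/def2-SVP, M06-2X/6-311+G(d,p)//B3LYP-D3(BJ)/def2-SVP raises the barrier, counted from the separated molecules, by 2.3 kcal/mol, both in electronic energy in the gas phase. For the remaining functional and basis pairing, set against B3LYP-D3(BJ)/def2-SVP, M06-2X/6-31G(d)//B3LYP-D3(BJ)/def2-SVP raises the barrier, counted from the separated molecules, by 1.5 kcal/mol, both in electronic energy in the gas phase.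

The medium is what remains. What does a continuum around the molecules do to the climb? For one polar model, going from the gas phase to the SMD (solvation model based on density) continuum model of acetonitrile at B3LYP-D3(BJ)/def2-SVP, in electronic energy, moves the barrier, counted from the separated molecules, by 0.8 kcal/mol, which counts as about the same. For toluene, going from the gas phase to the SMD (solvation model based on density) continuum model of toluene at B3LYP-D3(BJ)/def2-SVP, in electronic energy, moves the barrier, counted from the separated molecules, by 0.6 kcal/mol, which counts as about the same.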